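A: The ring in which the bonds change has six atoms at the saddle point of `C[C:8](=[N:9][CH:1](O)[CH2:2]C)[CH3:3]>>C[C:8](/[N:9]=[CH:1]/O)=[CH2:3].C[CH3:2]`: C1, C2, H3, C3, C8 and N9.

B: Read the bonds off the structures. What forms and what breaks?

A: One bond forms, C2-H3. Two break, C3-H3 and C1-C2. H3 passes from the methyl carbon C3 to the methylene carbon C2, and the ethyl group leaves C1 as `CC`.

B: And the other three bonds of the ring?

A: C3-C8 rises to a double bond, C8-N9 drops to a single bond and C1-N9 rises to a double bond. The remaining product, `C=C(C)/N=C/O`, carries both double bonds.

B: Which groups stay outside the ring?

A: The hydroxyl group on C1, the methyl group on C8 and the terminal methyl group of the ethyl chain, which ends up in `CC`.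

B: Where was the geometry found?

A: The saddle point and the minima on both sides were optimised at B3LYP-D3(BJ)/def2-SVP in gas phase. Every other level here is a single point on those geometries.

B: Then the questions are these. How high is the barrier at each level? How large is the reaction energy? And what shift does each level bring against the geometry's own?

A: Start with the geometry's own level. The level is B3LYP-D3(BJ)/def2-SVP in the gas phase and the energies are given in electronic energy, unless something else is named; a barrier is counted from the minimum at the reactant end of the path. The calculation finds a barrier of 61.8 kcal/mol in electronic energy above the minimum at the reactant end of the path at B3LYP-D3(BJ)/def2-SVP in the gas phase. The step comes with a reaction energy of 9.7 kcal/mol in electronic energy between the minima at the two ends of the path at B3LYP-D3(BJ)/def2-SVP in the gas phase.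

B: Which single point comes next?

A: Next comes a barrier of 63.7 kcal/mol in electronic energy above the minimum at the reactant end of the path at B3LYP/def2-SVP//B3LYP-D3(BJ)/def2-SVP in the gas phase. Beside it stands a reaction energy of 7.9 kcal/mol in electronic energy between the minima at the two ends of the path at B3LYP/def2-SVP//B3LYP-D3(BJ)/def2-SVP in the gas phase. At B3LYP-D3(BJ)/def2-SVP, in electronic energy, the D3(BJ) dispersion term lowers the barrier, counted from the minimum at the reactant end of the path, by 1.8 kcal/mol.

B: And a level that differs in functional and in basis set at once?

A: This single point comes to a barrier of 68.6 kcal/mol in electronic energy above the minimum at the reactant end of the path at M06-2X/def2-TZVP//B3LYP-D3(BJ)/def2-SVP in the gas phase. It pairs with a reaction energy of 12.3 kcal/mol in electronic energy between the minima at the two ends of the path at M06-2X/def2-TZVP//B3LYP-D3(BJ)/def2-SVP in the gas phase. Set against B3LYP-D3(BJ)/def2-SVP, M06-2X/def2-TZVP//B3LYP-D3(BJ)/def2-SVP raises the barrier, counted from the minimum at the reactant end of the path, by 6.8 kcal/mol, both in electronic energy in the gas phase.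

B: And the remaining level, on that same basis set?

A: Here the calculation arrives at a barrier of 70.1 kcal/mol in electronic energy above the minimum at the reactant end of the path at ωB97M-V/def2-TZVP//B3LYP-D3(BJ)/def2-SVP in the gas phase. The step carries a reaction energy of 12.5 kcal/mol in electronic energy between the minima at the two ends of the path at ωB97M-V/def2-TZVP//B3LYP-D3(BJ)/def2-SVP in the gas phase. Set against B3LYP-D3(BJ)/def2-SVP, ωB97M-V/def2-TZVP//B3LYP-D3(BJ)/def2-SVP raises the barrier, counted from the minimum at the reactant end of the path, by 8.3 kcal/mol, both in electronic energy in the gas phase.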